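`Brc1ccc([C:3]#[CH:9])cc1.C[S:4][OH:1]`

Question: which bonds change in the step drawn here, and what barrier does it have? The alkyne carbon C3 carries a benzene ring with a bromine para to it, and C9, the other end of the triple bond, carries one hydrogen. In the sulfenic acid, S4 carries a methyl group and O1, and O1 carries H1. The reaction as drawn is `Brc1ccc([C:3]#[CH:9])cc1.C[S:4][OH:1]>>C[S@@:4]([C:3](c1ccc(Br)cc1)=[CH2:9])=[O:1]`. As drawn, from left to right, this step is a syn addition of a sulfenic acid to an alkyne over five centres, giving the vinyl sulfoxide. The O1-H1 bond breaks, and H1 ends up on C9 in the new C9-H1 bond. The new C3-S4 bond joins the sulfur to the alkyne carbon that bears the ring. C9-C3 is a triple bond in the alkyne and a double bond in the product. In the product, C9 is a methylene end, bearing the former H1 and the hydrogen it had in the alkyne. C3 bears the ring, S4 and the double bond. S4 bears the methyl group, C3 and O1, and O1, with no hydrogen left, is drawn doubly bonded to the sulfur. On geometries from B3LYP-D3(BJ)/def2-SVP throughout: electronic energies in the gas phase, with barriers from the separated molecules. From B3LYP-D3(BJ)/def2-SVP to B3LYP-D3(BJ)/def2-TZVP this step's barrier goes from 6.3 kcal/mol to 7.9 kcal/mol: by +1.6 kcal/mol. Over 338 steps of the class, computed alike, that change has a median of +1.7 kcal/mol; its middle eight tenths run from +1.2 kcal/mol to +2.8 kcal/mol: this step lies inside that span. The class's median added to the barrier at B3LYP-D3(BJ)/def2-SVP estimates the barrier at B3LYP-D3(BJ)/def2-TZVP for a next step computed alike, 1.1 kcal/mol being the allowance: eight of ten or more of the steps counted came within the allowance. Left as it stands, this step's 6.3 kcal/mol at B3LYP-D3(BJ)/def2-SVP lies 1.6 kcal/mol from its barrier at B3LYP-D3(BJ)/def2-TZVP; the sum with the median is 8.0 kcal/mol, 0.1 kcal/mol the distance left: within the allowance. The 338 steps counted include this step.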